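An ether oxygen on one ring and a hydrogen-bearing carbon on the other sit beside the turning bond in compound P, `C[c:7]1[c:3]([c:4](n[nH]1)[O:2]Cc1ccc(OC)cc1)-[c:1]1[cH:5]n(c2cccc[c:8]12)C(C)=O`, and in compound Q, `c12ccc[cH:9][c:15]2[c:16]([cH:11]cc1C1CC1)-[n:10]1[c:17](nc2[c:14]1[cH:12]cnc2)[O:13]CC(=O)O`. Each turning bond is a single bond between two aromatic ring systems, and each has four ring carbons as its immediate neighbours. The step, each time, is the passage of two linked aromatic rings through a common plane. The difference lies in the bonded atoms and their rings. In compound P, a carbon of a five-membered ring with two adjacent nitrogens is bonded to a carbon of the five-membered ring of an indole. In compound Q, a nitrogen of the five-membered ring of a fused imidazole and pyridine system is bonded to a carbon of a six-membered naphthalene ring. OrbMol v2 (a neural network potential) gave both geometries and energies. Next to the axis of compound P, C7 bears a methyl group, C4 bears an ether oxygen, C5 bears a hydrogen and C8 belongs to a fused ring. In the flat form of compound P C4 lines up with C5, and C7 with C8. The angle between the two ring planes of compound P goes from about 45° before the turn to 0° at the saddle and to about 45° after the turn. Gas-phase electronic energy is meant, counted from the starting form. The passage takes a climb of 4.1 kcal/mol to the saddle point for compound P. A single starting conformer stands behind each barrier. At the saddle point, where C4 of compound P meets C5, O2···H5 is down to 2.16 Å. The oxygen in that contact carries a methoxybenzyl group, and the hydrogen sits on the ring carbon next to the acetylated nitrogen. The end of compound P lies at 0.4 kcal/mol against the start, which counts as level. Around N10-C16 of compound Q, C17 bears an ether oxygen, C14 belongs to a fused ring, C15 belongs to a fused ring and C11 bears a hydrogen. O13 carries a chain ending in a carboxylic acid. Going through the plane brings C17 of compound Q past C11 and C14 past C15. The twist of one ring against the other of compound Q is about 70° before the turn, 21° at the saddle point and about 75° after the turn. The torsion angle C17-N10-C16-C15 of compound Q measures 161° in the transition state. At the saddle point, where C17 of compound Q meets C11, O13···H11 is down to 2.09 Å. At the transition state, where C14 of compound Q meets C15, H12···H9 is down to 1.70 Å. H12 sits on the pyridine ring and H9 on the second naphthalene ring. N10-C16 of compound Q moves from 1.43 Å through 1.45 Å at the saddle to 1.43 Å. The same kind of passage here costs a 28.6 kcal/mol barrier for compound Q. The potential was built to copy ωB97M-V/def2-TZVPD. The end minus the start of compound Q comes to 0.1 kcal/mol, and the two count as level. A single transition state was found for each molecule, and more may exist. The angle N10-C16-C11 of compound Q reads 118° at the transition state, against 119° before the turn and 120° after the turn. The barrier of compound Q is 24.5 kcal/mol higher than that of compound P. Compound P carries an acetyl group on its indole nitrogen and a methoxyphenyl ring at the end of its ether, and compound Q carries a cyclopropyl ring on its naphthalene. The molecules differ in more than the groups beside the axis.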